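`CC(=O)[CH:7]=[N+:9]=[N-:5].FC(F)[C:8]#[CH:6]>>CC(=O)[C@H:7]1[N:9]=[N:5][C:8](C(F)F)=[CH:6]1`

`CC(C)(C)[CH:7]=[N+:9]=[N-:5].FC(F)[C:8]#[CH:6]>>CC(C)(C)[C@H:7]1[N:9]=[N:5][C:8](C(F)F)=[CH:6]1`

The pair shown is made of two reactions of a single class: from left to right as drawn, a 1,3-dipolar cycloaddition of a diazo compound to an alkyne each time.

What stays the same in both: the partner on the left-hand side, the alkyne with its terminal C6 and a difluoromethyl group on C8, and the chain C7, N9, N5 of the diazo compound, drawn with plus on N9 and minus on N5. Each left-hand side is two molecules and each right-hand side is one: a five-membered ring of C7, N9, N5, C8 and C6, in that order, with no formal charges. New on the right, in both: C7-C6 and N5-C8, the two bonds that close that ring. Among the existing bonds, C7-N9 drops to a single bond, and C6-C8, a triple bond on the left, is a double bond on the right. No link between two atoms on the left is missing on the right.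

Now the one change between the two. The acetyl member has an acetyl group on C7, joined through its carbonyl carbon; the tert-butyl member has a tert-butyl group on C7, joined through the carbon carrying three methyl groups. On the left that group stands directly on C7, the carbon end of the diazo chain; on the right it stands on C7 as a ring carbon, so on both sides it is on an atom whose bonds change.

Either member's reaction energy is a difference between the separate, relaxed molecules of the two sides: right-hand side less left-hand side; only the kind of energy changes; level and medium stay B3LYP-D3(BJ)/def2-SVP and the gas phase; the same structures, optimised at B3LYP-D3(BJ)/def2-SVP, are used for both kinds of energy, and the harmonic frequencies come from that level; reaction energies are ranked with their signs, the more negative being the lower, and not ranked at 1.0 kcal/mol or less apart; in the free energies the temperature is 298.15 K and each molecule is an ideal gas at 1 atm; a product that is one molecule has less free motion than the two reactants had, and only the free energy counts that loss of entropy.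

Taken in electronic energy, the reaction energy is -49.7 kcal/mol in the acetyl member's case and -61.2 kcal/mol in the tert-butyl member's; the tert-butyl member's reaction energy is the lower of the two, by 11.5 kcal/mol.

In free energy the acetyl member shows a reaction energy of -32.8 kcal/mol, the tert-butyl member one of -42.6 kcal/mol; the tert-butyl member's reaction energy is the lower of the two, by 9.8 kcal/mol.

The tert-butyl member's reaction energy less the acetyl member's equals the energy of an exchange on paper, in which the tert-butyl member's reaction runs forwards and the acetyl member's backwards.

The shifts from electronic energy to free energy are +16.9 kcal/mol (the acetyl member) and +18.6 kcal/mol (the tert-butyl member): the difference goes from -11.5 kcal/mol to -9.8 kcal/mol, a change of 1.7 kcal/mol.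

In this class, where 329 pairs of 315 reactions are counted, a reaction energy shifts by 17.5 kcal/mol in the median, a difference by 0.5 kcal/mol (sizes only); eight in ten differences change by 1.3 kcal/mol at most; a lower member can be named in electronic energy in 261 pairs: in free energy the same member is lower in 231, the other in none, and the call is too close in 30; that count includes this pair.

On a further pair from this class, take the difference as it stands in electronic energy and use that value in free energy: eight pairs out of ten stay within 1.3 kcal/mol; the lower member stays the lower in 231 of 261 pairs that can be ranked; one reaction energy alone shifts by 17.5 kcal/mol in the median, at least double the 0.5 kcal/mol of a difference; the accuracy of the harmonic treatment is not what these counts test.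

This pair: a change of 1.7 kcal/mol in the difference, outside the 1.3 kcal/mol that covers eight pairs in ten; the ranking is the same both times: the tert-butyl member lies lower in electronic energy and in free energy.

How often such an estimate holds was counted on some computed cases of the class; for further cases it may hold less often.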